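`C[C:9](C[CH2:5][C:2](N)(ON)[OH:6])=[CH2:3]`

What changes in this fragmentation when the group on C2 is aminooxy in place of ethynyl?

Start with what the drawings give you. The aminooxy member is `[CH2:3]=[C:9](C)C[CH2:5][C:2](N)([OH:6])ON` and the ethynyl member is `C#C[C:2](N)([OH:6])[CH2:5]C[C:9](=[CH2:3])C`. In both, C2 carries an amino group, a hydroxyl group made of O6 and H6, and the varied group, and C2 is bonded to the methylene C5. A further methylene links C5 to C9, the alkene carbon that bears a methyl group and the terminal methylene C3.

Now follow the atoms. H6 moves from O6 to C3, so C3-H6 forms and H6-O6 breaks. C5-C2 breaks and C9-C5 forms, closing a cyclopropane ring. C2-O6 rises to a double bond, and C9-C3 drops to a single bond. The reacting atoms form a ring of six atoms at the transition state. The varied group sits directly on a reacting atom: C2 loses its bond to C5 and gains double-bond character toward O6. The aminooxy group is joined to C2 through oxygen, the ethynyl group through carbon.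

The forecaster reasoned that this oxygen would donate a lone pair into the forming carbonyl. It reasoned that the donation would also help weaken C5-C2. It expected the ethynyl group to offer only weak conjugation and no such help to the departing C5. The forecaster concluded that the aminooxy member would have the lower barrier, and it guessed a margin between the two.

Energies are given in electronic energy at ωB97M-V/def2-TZVP//B3LYP-D3(BJ)/def2-SVP in the gas phase, unless something else is named, and a barrier is counted from the minimum at the reactant end of the path. The blind forecast that the aminooxy member would have the lower barrier holds: the barrier in electronic energy above the minimum at the reactant end of the path at ωB97M-V/def2-TZVP//B3LYP-D3(BJ)/def2-SVP in the gas phase for the aminooxy member, 70.0 kcal/mol, is lower than that for the ethynyl member, 72.6 kcal/mol. As for the size of the gap, the blind forecast of 7.0 kcal/mol for the gap by which the aminooxy member would lie below the other, both barriers taken in electronic energy above the minimum at the reactant end of the path at ωB97M-V/def2-TZVP//B3LYP-D3(BJ)/def2-SVP in the gas phase, came out 4.4 kcal/mol too large. In the calculation, the barrier in electronic energy above the minimum at the reactant end of the path at ωB97M-V/def2-TZVP//B3LYP-D3(BJ)/def2-SVP in the gas phase of the aminooxy member lies 2.6 kcal/mol below that of the ethynyl member.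

Now look at each transition state in turn. The bond orders are of Wiberg's kind, in the IAO basis, at B3LYP-D3(BJ)/def2-SVP. The transition state is central in both members. The four forming and breaking bonds have made 53% of their change in bond order on average at the transition state of the aminooxy member, and the four forming and breaking bonds have made 48% of their change in bond order on average at the transition state of the ethynyl member.

The varied group sits on C2. The bond to ask about is the one C2 gives up. C5-C2 at the transition state of the aminooxy member, 1.99 Å, is shorter than that bond at the transition state of the ethynyl member, 2.17 Å. Then comes the bond that H6 leaves at O6, where H6-O6 at the transition state of the ethynyl member, 1.28 Å, is shorter than that bond at the transition state of the aminooxy member, 1.43 Å. Where the hydrogen lands on C3, C3-H6 at the transition state of the ethynyl member, 1.30 Å, is longer than that bond at the transition state of the aminooxy member, 1.22 Å. On the carbon-carbon bond that forms, C9-C5 at the transition state of the ethynyl member, 2.13 Å, and that bond at the transition state of the aminooxy member, 2.11 Å, are about the same.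

Within the aminooxy member, the bonds can be set against one another. At the transition state of the aminooxy member, C3-H6 is further along than C9-C5, and at the transition state of the aminooxy member, H6-O6 is further along than C9-C5. At the transition state of the aminooxy member, C3-H6 is further along than C5-C2, and at the transition state of the aminooxy member, C5-C2 is less advanced than H6-O6. The ethynyl member has two such pairs to set side by side. At the transition state of the ethynyl member, C9-C5 is less advanced than C3-H6, and H6-O6 is further along than C9-C5 at the transition state of the ethynyl member.

How evenly do the four bonds change? The synchronicity at the transition state of the aminooxy member, 0.83, is smaller than that at the transition state of the ethynyl member, 0.90. Where does each path end? The reaction energy in electronic energy between the minima at the two ends of the path at ωB97M-V/def2-TZVP//B3LYP-D3(BJ)/def2-SVP in the gas phase for the aminooxy member, -7.4 kcal/mol, is lower than that for the ethynyl member, -1.8 kcal/mol.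

Does the C5-C2 distance at the transition state go along with the barrier in this pair? In this pair the lower barrier in electronic energy above the minimum at the reactant end of the path at ωB97M-V/def2-TZVP//B3LYP-D3(BJ)/def2-SVP in the gas phase goes with the shorter C5-C2 distance at the transition state.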